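The bonds to make and break, as `C[C:1]#[CH:9].C1COC([S:2][OH:4])O1>>C[C:1](=[CH2:9])[S@:2](C1OCCO1)=[O:4]` draws them: C9-H4 forms, C1-S2 forms, O4-H4 breaks. There is a second way to draw it, `C[C:1]#[CH:9].C1COC([S:2][OH:4])O1>>C/[CH:1]=[CH:9]/[S@:2](C1OCCO1)=[O:4]`: C1-H4 forms, C9-S2 forms, O4-H4 breaks. That is the fork, and I read the partners now.

`[CH:9]#[C:1]C` is a three-carbon alkyne. C1 carries the methyl group, which makes it the substituted end of the triple bond. C9 carries a hydrogen. `[OH:4][S:2]C1OCCO1` holds a five-membered ring with two oxygens. The ring carbon between those oxygens bears S2, S2 bears O4, and O4 bears H4. The ring takes no part in the listed bonds.

Both routes take H4 off O4 and hand it to a carbon of the triple bond. Both attach S2 to the other carbon. All that differs is which carbon takes which atom. On one path S2 goes to C1 and H4 goes to C9, giving `[CH2:9]=[C:1](C)[S@@:2](=[O:4])C1OCCO1`. On the other path S2 goes to C9 and H4 goes to C1, giving `C/[CH:1]=[CH:9]/[S@@:2](=[O:4])C1OCCO1`. I check the ends. S2 starts with two neighbours, the ring carbon and O4. It ends with three, the ring carbon, O4 and one alkyne carbon. O4 ends with S2 as its only neighbour. C1-C9 is drawn triple in the alkyne and double in each product, and S2-O4 goes from single to double on both paths. The drawing shows one step on each path. I will call them the path with sulfur on C1 and the path with sulfur on C9.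

I need a measure for the progress of a bond: the bond orders are of Wiberg's kind, in the IAO basis, at B3LYP-D3(BJ)/def2-SVP. Three questions are open. What does each transition state look like? What barrier does each path have? Where do the two transition states differ?

I take the path with sulfur on C1. I want all three changing bonds in one structure. The optimised structure has 1.42 Å for C9-H4 and 2.40 Å for C1-S2 and 1.18 Å for O4-H4 at the transition state of the sulfur at more substituted carbon path. Now H4, caught between O4 and C9. Has it left the oxygen by a different amount than it has joined the carbon? O4-H4 and C9-H4 are about equally far along at the transition state of the sulfur at more substituted carbon path.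

Next, the path with sulfur on C9. I read the same three bonds there. The calculation locates a structure with 1.46 Å for C1-H4 and 2.33 Å for C9-S2 and 1.16 Å for O4-H4 at the transition state of the sulfur at less substituted carbon path. And H4, this time between O4 and C1? O4-H4 and C1-H4 are about equally far along at the transition state of the sulfur at less substituted carbon path.

Now I need heights. Here the level is ωB97M-V/def2-TZVP//B3LYP-D3(BJ)/def2-SVP in the gas phase, energies are told in electronic energy and a barrier is measured from the separated molecules, save where something else is named. Both paths leave from one common pair, `C#CC` and `OSC1OCCO1`. What barrier does each have? Going from the sulfur at less substituted carbon path to the sulfur at more substituted carbon path lowers the barrier in electronic energy above the separated molecules at ωB97M-V/def2-TZVP//B3LYP-D3(BJ)/def2-SVP in the gas phase by 3.4 kcal/mol, from 18.4 kcal/mol to 15.0 kcal/mol. Where does this put the two paths? The sulfur at more substituted carbon path is favoured over the sulfur at less substituted carbon path, of the paths computed.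

Where do the two transition states differ? I lay down the shared ground once. The two paths are about the same in the O4-H4 distance and the mean share of their change in bond order that the three forming and breaking bonds have made, all at the transition state. And their place along the way from partners to product? The transition state is central in both paths. How evenly have the three bonds moved on each path? The synchronicity at the transition state of the sulfur at more substituted carbon path, 0.99, is larger than that at the transition state of the sulfur at less substituted carbon path, 0.93.

I turn to the two products, each with its ring intact and its new link to sulfur. The reaction energy in electronic energy between the separate, relaxed molecules of the two sides at ωB97M-V/def2-TZVP//B3LYP-D3(BJ)/def2-SVP in the gas phase on the sulfur at less substituted carbon path, -27.7 kcal/mol, and that on the sulfur at more substituted carbon path, -28.3 kcal/mol, are about the same.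

One last look at the two barriers. The barrier in electronic energy above the separated molecules at B3LYP-D3(BJ)/def2-SVP in the gas phase on the sulfur at more substituted carbon path, 8.4 kcal/mol, is lower than that on the sulfur at less substituted carbon path, 12.8 kcal/mol.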